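`CC[C:1]#[N+:2][O-:7].COC(=O)[C:5](SC)=[CH2:8]`

Let us start with the ring of five atoms in which the bonds change at the saddle point: C1, N2 and O7 from one molecule, C8 and C5 from the other. The three-atom partner is `CC[C:1]#[N+:2][O-:7]`, with an ethyl group on C1, a formal positive charge on N2 and a formal negative charge on O7. The two-atom partner is `COC(=O)[C:5](SC)=[CH2:8]`, where C5 carries both the methylthio group and the methyl ester, and C8 is a plain methylene end.

We read the changes off the drawing. C1-C5 forms. O7-C8 forms. C5-C8 drops to a single bond, and C1-N2 drops from a triple to a double bond. What we end with is `CC[C:1]1=[N:2][O:7][CH2:8][C@@:5]1(SC)C(=O)OC`, in which C5 has four different neighbours and C8 is bonded to O7. The calculation describes the ester carbonyl group at the saddle point as s-trans to the reacting C5-C8 double bond.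

The saddle point and the minima on both sides are optimised at B3LYP-D3(BJ)/def2-SVP, and every other level we bring in is a single point on those structures. That leaves us with questions for the board. How high is the barrier at the level of the geometries? What do the other levels say of the same step? How much energy does the ring closure give back at each of them?

Before we write any energy down, we fix the convention: energies are given in electronic energy at B3LYP-D3(BJ)/def2-SVP in the gas phase, unless something else is named, and a barrier is counted from the separated molecules.

For the barriers we go through the levels name by name, and the calculation finds that keeping the structures of the saddle point and of the minima on both sides as B3LYP-D3(BJ)/def2-SVP gave them, the barrier in electronic energy above the separated molecules in the gas phase is 4.2 kcal/mol at B3LYP-D3(BJ)/def2-SVP, 13.2 kcal/mol at B3LYP/6-31G(d), 12.0 kcal/mol at M06-2X/def2-TZVP, 7.4 kcal/mol at PBE0-D3(BJ)/def2-TZVP, 10.5 kcal/mol at ωB97X-D/6-311+G(d,p) and 12.5 kcal/mol at ωB97X-D/def2-TZVP.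

Now the reaction energies, in the same order. At the geometries' own level we write a -42.0 kcal/mol reaction energy in electronic energy between the separate, relaxed molecules of the two sides at B3LYP-D3(BJ)/def2-SVP in the gas phase. Next on the board is a -34.7 kcal/mol reaction energy in electronic energy between the separate, relaxed molecules of the two sides at B3LYP/6-31G(d)//B3LYP-D3(BJ)/def2-SVP in the gas phase. Beside it goes a -43.0 kcal/mol reaction energy in electronic energy between the separate, relaxed molecules of the two sides at M06-2X/def2-TZVP//B3LYP-D3(BJ)/def2-SVP in the gas phase. Then we have a -44.1 kcal/mol reaction energy in electronic energy between the separate, relaxed molecules of the two sides at PBE0-D3(BJ)/def2-TZVP//B3LYP-D3(BJ)/def2-SVP in the gas phase. The last pair of levels yields a -44.0 kcal/mol reaction energy in electronic energy between the separate, relaxed molecules of the two sides at ωB97X-D/6-311+G(d,p)//B3LYP-D3(BJ)/def2-SVP in the gas phase and a -41.8 kcal/mol reaction energy in electronic energy between the separate, relaxed molecules of the two sides at ωB97X-D/def2-TZVP//B3LYP-D3(BJ)/def2-SVP in the gas phase.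

That leaves the shifts of the barrier, each one against the level of the geometries, and we keep our order of names. Set against B3LYP-D3(BJ)/def2-SVP, B3LYP/6-31G(d)//B3LYP-D3(BJ)/def2-SVP raises the barrier, counted from the separated molecules, by 8.9 kcal/mol, both in electronic energy in the gas phase. Set against B3LYP-D3(BJ)/def2-SVP, M06-2X/def2-TZVP//B3LYP-D3(BJ)/def2-SVP raises the barrier, counted from the separated molecules, by 7.8 kcal/mol, both in electronic energy in the gas phase. Set against B3LYP-D3(BJ)/def2-SVP, PBE0-D3(BJ)/def2-TZVP//B3LYP-D3(BJ)/def2-SVP raises the barrier, counted from the separated molecules, by 3.2 kcal/mol, both in electronic energy in the gas phase. For the remaining two levels we write one line each. Set against B3LYP-D3(BJ)/def2-SVP, ωB97X-D/6-311+G(d,p)//B3LYP-D3(BJ)/def2-SVP raises the barrier, counted from the separated molecules, by 6.3 kcal/mol, both in electronic energy in the gas phase. Set against B3LYP-D3(BJ)/def2-SVP, ωB97X-D/def2-TZVP//B3LYP-D3(BJ)/def2-SVP raises the barrier, counted from the separated molecules, by 8.2 kcal/mol, both in electronic energy in the gas phase.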